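`CC(C)C[C:4](=[CH2:2])[CH2:8][S@@+:9](C)[CH2-:5]`

One change only: the group on C4 is isobutyl in one member and methoxymethyl in the other. The isobutyl member as drawn is `CC(C)C[C:4](=[CH2:2])[CH2:8][S@@+:9](C)[CH2-:5]>>CC(C)C[C:4]([CH2:2][CH2:5][S:9]C)=[CH2:8]`, and the methoxymethyl member is `COC[C:4](=[CH2:2])[CH2:8][S@+:9](C)[CH2-:5]>>COC[C:4]([CH2:2][CH2:5][S:9]C)=[CH2:8]`. The rest of the two structures is identical, apart from the configuration drawn at S9, which is arbitrary because the two enantiomers of each member react alike. C5, the negatively charged methylene end, sits on positively charged S9. S9 also bears a methyl group and is joined through C8 to C4, and C4 is double-bonded to C2.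

Reading across the arrow: C2-C5 forms, C8-S9 breaks, C4-C8 rises to a double bond, and C2-C4 drops to a single bond. S9 ends up neutral, carrying its methyl group and C5. The reacting atoms C2, C4, C8, S9 and C5 make a ring of five atoms at the transition state.

Where does the varied group stand relative to all this? C4 is an end of neither C2-C5 nor C8-S9. The group sits one atom away from both of those bonds, on the carbon between C2 and C8.

Open questions for later me: what does the swap do to the barrier, how far has each bond come in each member, and where does each step end?

A word on energies: unless something else is named, an energy here is an electronic energy at ωB97M-V/def2-TZVP on geometries from B3LYP-D3(BJ)/def2-SVP in the gas phase, and a barrier is counted from the reactant at its lowest located minimum. Now the barrier, going from one group to the other: from the isobutyl member to the methoxymethyl member the barrier in electronic energy above the reactant at its lowest located minimum at ωB97M-V/def2-TZVP//B3LYP-D3(BJ)/def2-SVP in the gas phase goes down by 1.6 kcal/mol, from 6.9 kcal/mol to 5.3 kcal/mol.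

On to the transition states, where by bond order is meant the Wiberg bond order in the IAO basis, by charge the IAO charge, at B3LYP-D3(BJ)/def2-SVP. C2 and C8 are both direct neighbours of C4. The two bonds to ask about are then C2-C5, at C2, and C8-S9, at C8. Which of them has come further with isobutyl on C4? At the transition state of the isobutyl member, C2-C5 is less advanced than C8-S9. And with methoxymethyl on C4? C8-S9 is further along than C2-C5 at the transition state of the methoxymethyl member.

Where on the path do the two saddle points sit? The transition state is early in both members. Next, the distances and charges at the reacting atoms, member beside member: the two members are about the same in the C2-C5 distance, the C8-S9 distance, the charge on C2, the charge on C8, the charge on S9 and the charge on C5, all at the transition state.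

Where does each step end? The reaction energy in electronic energy between the separate, relaxed molecules of the two sides at ωB97M-V/def2-TZVP//B3LYP-D3(BJ)/def2-SVP in the gas phase for the isobutyl member, -54.2 kcal/mol, is higher than that for the methoxymethyl member, -55.4 kcal/mol.

Another pair of barriers to keep beside the first one. The barrier in electronic energy above the reactant at its lowest located minimum at B3LYP-D3(BJ)/def2-SVP in the gas phase for the isobutyl member, 2.0 kcal/mol, is lower than that for the methoxymethyl member, 3.1 kcal/mol.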